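The step is drawn as `C[Si](C)(C)[N:3]=[N+:1]=[N-:7].FC(F)C[C:9]#[CH:4]>>C[Si](C)(C)[n:3]1[n:1][n:7][cH:4][c:9]1CC(F)F`. In the azide `C[Si](C)(C)[N:3]=[N+:1]=[N-:7]` the trimethylsilyl group sits on N3, the nitrogen at one end of the chain N3, N1, N7. As drawn, N1 in the middle bears the formal positive charge and the terminal N7 bears the formal negative charge. The alkyne `[CH:4]#[C:9]CC(F)F` has two different ends: C4 carries a hydrogen, and C9 carries a methylene group, which leads on to a carbon bearing two fluorine atoms. Two bonds form, N3-C9 and N7-C4. The product `C[Si](C)(C)[n:3]1[n:1][n:7][cH:4][c:9]1CC(F)F` is a five-membered ring of three nitrogens and two carbons, with the silyl group on N3 and the fluorinated side chain on the neighbouring C9. The step drawn here, read from left to right, is a 1,3-dipolar cycloaddition of an azide to an alkyne.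

The saddle point and the minima on both sides were optimised at B3LYP-D3(BJ)/def2-SVP in the gas phase, and every other level named below is a single point on those geometries. At the saddle point the reacting atoms N3, N1, N7, C4 and C9 form a ring of five atoms. How high is the barrier at the level of the geometry? What number does each other level give for this same saddle point, and how far does it stand from the first one?

For the energies, unless something else is named, barriers are counted from the separated molecules and given in electronic energy, in the gas phase, at B3LYP-D3(BJ)/def2-SVP. The optimised structures give a barrier of 16.5 kcal/mol in electronic energy above the separated molecules at B3LYP-D3(BJ)/def2-SVP in the gas phase. With the dispersion term left off, the calculation arrives at a barrier of 23.5 kcal/mol in electronic energy above the separated molecules at B3LYP/def2-SVP//B3LYP-D3(BJ)/def2-SVP in the gas phase. Another basis set, with the dispersion term kept, yields a barrier of 15.3 kcal/mol in electronic energy above the separated molecules at B3LYP-D3(BJ)/6-31G(d)//B3LYP-D3(BJ)/def2-SVP in the gas phase. A second functional on the original basis set brings a barrier of 16.3 kcal/mol in electronic energy above the separated molecules at PBE0-D3(BJ)/def2-SVP//B3LYP-D3(BJ)/def2-SVP in the gas phase. The next single point comes to a barrier of 22.2 kcal/mol in electronic energy above the separated molecules at ωB97M-V/def2-TZVP//B3LYP-D3(BJ)/def2-SVP in the gas phase. The last level in the series yields a barrier of 24.3 kcal/mol in electronic energy above the separated molecules at ωB97X-D/def2-TZVP//B3LYP-D3(BJ)/def2-SVP in the gas phase.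

Now the product side, with the levels in the same order. The level of the geometry assigns the step a -69.5 kcal/mol reaction energy in electronic energy between the separate, relaxed molecules of the two sides at B3LYP-D3(BJ)/def2-SVP in the gas phase. Leaving off the dispersion term gives a -61.0 kcal/mol reaction energy in electronic energy between the separate, relaxed molecules of the two sides at B3LYP/def2-SVP//B3LYP-D3(BJ)/def2-SVP in the gas phase. The other basis set gives a -71.6 kcal/mol reaction energy in electronic energy between the separate, relaxed molecules of the two sides at B3LYP-D3(BJ)/6-31G(d)//B3LYP-D3(BJ)/def2-SVP in the gas phase. The second functional gives a -77.7 kcal/mol reaction energy in electronic energy between the separate, relaxed molecules of the two sides at PBE0-D3(BJ)/def2-SVP//B3LYP-D3(BJ)/def2-SVP in the gas phase. The next single point gives a -67.7 kcal/mol reaction energy in electronic energy between the separate, relaxed molecules of the two sides at ωB97M-V/def2-TZVP//B3LYP-D3(BJ)/def2-SVP in the gas phase. The last level gives a -65.9 kcal/mol reaction energy in electronic energy between the separate, relaxed molecules of the two sides at ωB97X-D/def2-TZVP//B3LYP-D3(BJ)/def2-SVP in the gas phase.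

How far does each barrier stand from that of the geometry's own level? The dispersion term comes first, as a shift of its own: at B3LYP-D3(BJ)/def2-SVP, in electronic energy, the D3(BJ) dispersion term lowers the barrier, counted from the separated molecules, by 7.0 kcal/mol. For the change of basis set, from B3LYP-D3(BJ)/def2-SVP to B3LYP-D3(BJ)/6-31G(d)//B3LYP-D3(BJ)/def2-SVP the barrier, counted from the separated molecules, falls by 1.2 kcal/mol; both barriers are in electronic energy in the gas phase. For the second functional, from B3LYP-D3(BJ)/def2-SVP to PBE0-D3(BJ)/def2-SVP//B3LYP-D3(BJ)/def2-SVP the barrier, counted from the separated molecules, moves by 0.2 kcal/mol: the two values count as about the same; both barriers are in electronic energy in the gas phase. For the next single point, from B3LYP-D3(BJ)/def2-SVP to ωB97M-V/def2-TZVP//B3LYP-D3(BJ)/def2-SVP the barrier, counted from the separated molecules, rises by 5.7 kcal/mol; both barriers are in electronic energy in the gas phase. For the last level in the series, from B3LYP-D3(BJ)/def2-SVP to ωB97X-D/def2-TZVP//B3LYP-D3(BJ)/def2-SVP the barrier, counted from the separated molecules, rises by 7.8 kcal/mol; both barriers are in electronic energy in the gas phase.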